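Student: Looking at `C[N:2]1[C:1](=[O:7])[C:6](=[O:8])[CH:5]=[C:4]1c1ccco1>>C/[N:2]=[C:4](\c1ccco1)[CH:5]=[C:6]=[O:8].[C-:1]#[O+:7]`, which bonds are gone on the product side, which are new, and what becomes of the ring?

Tutor: Begin with the groups as drawn in `C[N:2]1[C:1](=[O:7])[C:6](=[O:8])[CH:5]=[C:4]1c1ccco1`. A methyl group sits on N2, a furan ring on C4 and one hydrogen on C5, while C1 and C6 each carry a carbonyl oxygen, O7 and O8. As drawn, from left to right, this step is a loss of carbon monoxide from a pyrrole-2,3-dione to an imidoylketene. The reactant is a five-membered ring of N2, C1, C6, C5 and C4, in which the two carbonyl carbons are adjacent and C5-C4 is drawn as a double bond. Two bonds break, N2-C1 and C1-C6, and both belong to the same carbon, C1. No pair of atoms that were apart in the reactant is joined on the product side. C1 and O7 stand alone as `[C-:1]#[O+:7]`, a molecule of two atoms, drawn with a triple bond, a formal negative charge on C1 and a formal positive charge on O7. The other product, `C/[N:2]=[C:4](/[CH:5]=[C:6]=[O:8])c1ccco1`, is an open chain. In it, N2-C4 rises to a double bond and C5-C4 drops to a single bond. C6-C5 rises to a double bond, and C6 is now the central carbon of a ketene unit ending in O8.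

The class is one in which one molecule becomes two; energies, geometries and harmonic frequencies alike come from B3LYP-D3(BJ)/def2-SVP, gas phase; a reaction energy here is the product side's energy less the reactant side's, taken between the separate, relaxed molecules of the two sides; each species counts as an ideal gas at 1 atm, 298.15 K. This step's reaction energy is 42.2 kcal/mol in electronic energy and 25.6 kcal/mol in free energy: a correction of -16.6 kcal/mol. -13.2 kcal/mol is the entropy term by itself: splitting one molecule into two trades vibration for translation and rotation; beside the entropy term stands -3.4 kcal/mol of zero-point energy and thermal enthalpy. Over all 8,144 computed steps in which one molecule becomes two, whatever their class, none larger than 24 non-hydrogen atoms, the correction has a median of -15.1 kcal/mol, and four in five lie between -17.1 kcal/mol and -13.3 kcal/mol; for a similar step of a class not counted here: take 15.1 kcal/mol off its electronic reaction energy; margin 2.0 kcal/mol. That margin comes from the steps counted, most of which lose a small molecule, and does not hold for every class: many steps that split a molecule take off about 18 kcal/mol. Among 226 counted steps of this class the median correction is -16.5 kcal/mol; -17.0 kcal/mol to -15.8 kcal/mol holds four in five; this step's own correction lies inside that range. Knowing the class sharpens the estimate: take 16.5 kcal/mol off the electronic reaction energy of a further step to reach the one in free energy, margin 0.7 kcal/mol, that range's farthest reach from its median; the two margins come from how far the corrections scatter; the error of the level itself is in neither. For this step the coarser estimate is 27.1 kcal/mol, the computed value 25.6 kcal/mol: 1.5 kcal/mol away, inside the coarser rule's margin of 2.0 kcal/mol. Worked with the class's median, 42.2 kcal/mol less 16.5 kcal/mol comes to 25.7 kcal/mol, 0.1 kcal/mol from the computed 25.6 kcal/mol, inside the class's margin of 0.7 kcal/mol; on this step the class's rule is the closer of the two. This step's electronic reaction energy is better taken from ωB97M-V/def2-TZVP, which on the same geometries gives +31.0 kcal/mol.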